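What changes in the step `CC(C)[CH:1]=[C:4]=O.C[C:9]1=[CH:3]C1>>CC(C)[C@@H:1]1[C:4](=O)[C@@H:3]2C[C@:9]12C`, and what barrier does it have?

The isopropyl group sits on C1 of `CC(C)[CH:1]=[C:4]=O`, beside one hydrogen, and C1 is doubly bonded to C4, which carries no hydrogen and bears a doubly bonded oxygen. In `C[C:9]1=[CH:3]C1` a methyl group sits on C9 and one hydrogen sits on C3, and these two atoms are doubly bonded inside a three-membered ring whose third atom is a methylene carbon.

As drawn, from left to right, this step is a [2+2] cycloaddition of a ketene with an alkene to a cyclobutanone.

Four atoms react: C1 and C4 of the ketene, C3 and C9 of the ring. Two bonds form. C1-C9 forms between the carbon that bears the isopropyl group and the ring carbon that bears the methyl group. C4-C3 forms between the carbon that bears the oxygen and the ring carbon that bears the hydrogen. C1-C4 drops to a single bond, while the oxygen stays doubly bonded to C4. C3-C9 drops to a single bond and remains in the three-membered ring. No bond breaks in this step, and no hydrogen changes place.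

New in the product is a four-membered ring of C1, C4, C3 and C9, fused to the three-membered ring along C3-C9. C4 is now a ketone carbon, and C9 has four carbon neighbours. The product is drawn with a defined configuration at C1, C3 and C9.

Counted from the separated molecules: electronic energies, gas phase, geometries from B3LYP-D3(BJ)/def2-SVP throughout. This step's barrier is 16.3 kcal/mol at B3LYP/def2-SVP and 10.9 kcal/mol at B3LYP-D3(BJ)/def2-SVP: it moves by -5.4 kcal/mol. Over 86 steps of the class, computed alike, that change has a median of -6.1 kcal/mol; its middle eight tenths run from -7.0 kcal/mol to -5.3 kcal/mol: this step lies inside that span. Add the class's median to a barrier at B3LYP/def2-SVP: in eight of ten or more of these steps the sum lay within 0.9 kcal/mol of the barrier at B3LYP-D3(BJ)/def2-SVP; on a next step of the class allow for as much. Tried on this step: 10.2 kcal/mol expected, 10.9 kcal/mol found at B3LYP-D3(BJ)/def2-SVP: off by 0.7 kcal/mol, inside the allowance.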